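Which bonds change in this step, and what does its barrier come to?

Let us take the groups at the reacting atoms in `C/[N:6]=[CH:8]/[CH-:2][N+:3]#[C:4]c1cccc(C(F)(F)F)c1>>C[n:6]1[cH:8][cH:2][n:3][c:4]1-c1cccc(C(F)(F)F)c1` as our starting point. As drawn, from left to right, this step is a ring closure of a C-imidoyl nitrile ylide to an imidazole. N6 carries a methyl group and is double-bonded to C8, which bears one hydrogen. C8 is joined to C2, the carbon with the formal negative charge and a hydrogen of its own. C2 is bonded to N3, the nitrogen with the formal positive charge, and N3 has a triple bond to C4. C4 carries a phenyl ring, and that ring has a trifluoromethyl group in the meta position.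

The open chain therefore runs N6, C8, C2, N3, C4, and its two ends are the atoms that react: N6 with its methyl group and C4 with its phenyl ring. Neither end bears a hydrogen.

The new bond is C4-N6, and it closes a five-membered ring. With the ring written in alternating single and double bonds, C8-N6 drops to a single bond, C2-C8 rises to a double bond, and C4-N3 goes from a triple to a double bond. The formal charges on C2 and N3 are gone in the neutral product. N6 is now a ring nitrogen with three bonds to carbon, and C4 stands between the two ring nitrogens.

Both barriers are electronic energies in the gas phase, counted from the reactant at its lowest located minimum, on geometries from B3LYP-D3(BJ)/def2-SVP. This step's barrier is 2.7 kcal/mol at B3LYP/def2-SVP and 1.9 kcal/mol at B3LYP-D3(BJ)/def2-SVP: it moves by -0.8 kcal/mol. In its class 77 steps are computed alike, median move -1.0 kcal/mol; eight of ten are found in the span from -1.4 kcal/mol to -0.4 kcal/mol: this step lies inside that span. To estimate the barrier at B3LYP-D3(BJ)/def2-SVP of a next step computed alike, take its barrier at B3LYP/def2-SVP, add the median of the class and keep 0.6 kcal/mol as allowance; eight of ten or more of the counted steps lay inside. Left as it stands, this step's 2.7 kcal/mol at B3LYP/def2-SVP lies 0.8 kcal/mol from its barrier at B3LYP-D3(BJ)/def2-SVP; the sum with the median, 1.7 kcal/mol, is 0.2 kcal/mol off, within the allowance. The 77 steps counted include this step.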